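What has to happen to the bonds when `O=Cc1ccc[c:9]([N+:4]#[C-:8])c1>>O=Cc1ccc[c:9]([C:8]#[N:4])c1` is read from left to right?

Two bonds are at stake: C9-N4 breaks and C9-C8 forms. As drawn, from left to right, this step is a rearrangement of an isocyanide to a nitrile.

Let us go through the drawing slowly. The step has one reactant and one product, and both sides hold the same atoms: eight carbons, five hydrogens, one nitrogen and one oxygen.

The reactant, `[C-]#[N+]c1cccc(C=O)c1`, is built on a benzene ring of six carbon atoms. Two of those carbons carry substituents. One ring carbon bearing hydrogen lies between them on one side, and three ring carbons bearing hydrogen lie between them on the other. One substituent is an aldehyde group: a carbon with a double bond to oxygen and a single hydrogen. The other substituent is the isocyano group, and the labels all belong to this end of the molecule.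

C9 is the ring carbon that bears the isocyano group. N4 is the atom bonded to the ring, and C8 is the terminal atom of the group. Reading outward from the ring, the atoms run C9, then N4, then C8. As drawn, N4 has two neighbours, C9 and C8, and a formal positive charge. C8 has N4 as its one neighbour and a formal negative charge. A triple bond joins these two atoms, and the two formal charges balance, leaving the molecule neutral.

The product, `[N:4]#[C:8][c:9]1cccc(C=O)c1`, has the new C9-C8 bond: C9 now bears C8 in place of N4. C8 has two neighbours, C9 and N4, while N4 is the terminal atom, and neither carries a formal charge. The triple bond between them stands in both drawings, as do the aldehyde group and the four ring carbons bearing hydrogen.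

Both barriers count from the reactant at its lowest located minimum, at B3LYP-D3(BJ)/def2-SVP, with geometries and harmonic frequencies of that level, as an ideal gas at 298.15 K and 1 atm; in this class one molecule passes through the saddle point. The Gibbs free energy of activation is the electronic barrier plus the changes in zero-point energy and thermal enthalpy, plus the entropy term, which is minus the temperature times the change in entropy. A correction of -1.5 kcal/mol leads from 42.2 kcal/mol in electronic energy to 40.7 kcal/mol in free energy. Four in five of 192 counted reactions of the class show a correction from -1.9 kcal/mol to -1.3 kcal/mol, median -1.5 kcal/mol; here it lies inside that range. What to try on a further reaction of the class: take off 1.5 kcal/mol, allow a margin of 0.4 kcal/mol; at least four cases in five stayed inside that. 42.2 kcal/mol less 1.5 kcal/mol leaves 40.7 kcal/mol; computed: 40.7 kcal/mol; the gap, 0.0 kcal/mol, lies inside the margin.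

How often such an estimate holds was counted on some computed cases of the class; for further cases it may hold less often.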